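Let us start with what stands on the board: `C[C:1]1=[N+:3]([O-:4])CCC1.C/[CH:7]=[CH:2]/C=O>>C[C@:1]12CCC[N:3]1[O:4][C@H:7](C)[C@H:2]2C=O`. On the left we have `C[C:1]1=[N+:3]([O-:4])CCC1`, a five-membered ring with a methyl group on one ring carbon. We call that carbon C1; it is double-bonded to N3, and N3 carries O4. The partner is `C/[CH:7]=[CH:2]/C=O`, an alkene with a methyl group on C7 and a formyl group on C2. Two bonds form, C1-C2 and O4-C7, while C1-N3 drops to a single bond and C2-C7 drops to a single bond.

Our second member keeps all of this and swaps one group: its alkene is `C/[CH:7]=[CH:2]/[N+](=O)[O-]`, with a nitro group on C2 in place of the formyl group. The change sits directly on C2, an atom that gains a bond, and C7 next to it keeps its methyl group.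

What should changing that group do to the barrier? The forecaster reasoned that the nitro group would be the stronger acceptor of the two. It expected that group to lower the empty orbital of the alkene further and to polarize the alkene further. The forecaster concluded that the nitro member would have the lower barrier, and it guessed a size for the gap.

Before we read any energy, we fix our terms: unless the sentence names something else, read every energy as electronic energy at ωB97M-V/def2-TZVP on geometries from B3LYP-D3(BJ)/def2-SVP in the gas phase and every barrier as measured from the separated molecules. As to the ordering of the two members, the blind forecast that the nitro member would have the lower barrier holds: the barrier in electronic energy above the separated molecules at ωB97M-V/def2-TZVP//B3LYP-D3(BJ)/def2-SVP in the gas phase for the nitro member, 0.7 kcal/mol, is lower than that for the formyl member, 5.4 kcal/mol. The blind forecast of 3.5 kcal/mol for the gap by which the nitro member would lie below the other, both barriers taken in electronic energy above the separated molecules at ωB97M-V/def2-TZVP//B3LYP-D3(BJ)/def2-SVP in the gas phase, came out 1.2 kcal/mol too small, which counts as a hit. For the one change on C2, the barrier in electronic energy above the separated molecules at ωB97M-V/def2-TZVP//B3LYP-D3(BJ)/def2-SVP in the gas phase of the nitro member lies 4.7 kcal/mol below that of the formyl member.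

Now we go to the two transition states and compare them bond by bond. One more convention goes on the board: by bond order is meant the Wiberg bond order in the IAO basis, by charge the IAO charge, at B3LYP-D3(BJ)/def2-SVP. The transition state is central in both members.

The changed group sits on C2, and the new bond at C2 is C1-C2. Between the two structures, C1-C2 at the transition state of the nitro member, 2.37 Å, is longer than that bond at the transition state of the formyl member, 2.30 Å. Now we turn to the new bond at the other alkene carbon: O4-C7 at the transition state of the formyl member, 1.81 Å, is longer than that bond at the transition state of the nitro member, 1.74 Å. Inside the nitro member, at the transition state of the nitro member, O4-C7 is further along than C1-C2.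

We go back to C2 for its charge: the charge on C2 at the transition state of the nitro member, -0.22 e, is more positive than that at the transition state of the formyl member, -0.28 e. For the other two carbons of the new bonds, the two members are about the same in the charge on C1 and the charge on C7, all at the transition state.

Where does each path end? The reaction energy in electronic energy between the separate, relaxed molecules of the two sides at ωB97M-V/def2-TZVP//B3LYP-D3(BJ)/def2-SVP in the gas phase for the formyl member, -26.1 kcal/mol, is higher than that for the nitro member, -30.8 kcal/mol. One more pair of barriers goes on the board: the barrier in electronic energy above the separated molecules at B3LYP-D3(BJ)/def2-SVP in the gas phase for the formyl member, 2.1 kcal/mol, is higher than that for the nitro member, -3.0 kcal/mol.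

Which distance at the transition state goes along with the barrier in this pair?

In this pair the lower barrier in electronic energy above the separated molecules at ωB97M-V/def2-TZVP//B3LYP-D3(BJ)/def2-SVP in the gas phase goes with the shorter O4-C7 distance at the transition state.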